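Take the bonds that have to be made and broken in `[CH:8]#[N+:2][NH-:6].COC(OC)[CH:7]=[CH2:3]>>COC(OC)[C@H:7]1[CH:8]=[N:2][NH:6][CH2:3]1`. As drawn, from left to right, this step is a 1,3-dipolar cycloaddition of a nitrile imine to an alkene. What has to be made? Two bonds form: C8-C7 and N6-C3. What has to be broken? No bond breaks outright in the drawing. C7-C3, the double bond of the alkene, drops to a single bond, and C8-N2, drawn as a triple bond in the reactant, is drawn as a double bond in the product.

Now you look at the two molecules. In `[CH:8]#[N+:2][NH-:6]` you have a chain of three heavy atoms. C8 is its carbon end and bears one hydrogen. N2 stands in the middle, bonded to C8 and to N6, and carries the formal positive charge. N6 is the other end, with one hydrogen and the formal negative charge. What about the partner? In `COC(OC)[CH:7]=[CH2:3]`, C3 is a methylene end with two hydrogens. C7 bears one hydrogen and one substituent, a carbon that holds two methoxy groups and a hydrogen of its own. Which end meets which? As drawn, the carbon end of the chain, C8, bonds to the substituted alkene carbon C7, and N6 bonds to the methylene end C3.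

What is new in `COC(OC)[C@H:7]1[CH:8]=[N:2][NH:6][CH2:3]1`? You see a five-membered ring of C7, C8, N2, N6 and C3, and the ring carries no formal charge. C7 is a stereocentre and keeps its hydrogen and its substituent. C8 holds its hydrogen and a carbon-nitrogen double bond to N2, and N6 holds its hydrogen. Barriers from the separated molecules, in electronic energy, in the gas phase, on geometries optimised at B3LYP-D3(BJ)/def2-SVP. The barrier of this step: 8.2 kcal/mol at M06-2X/def2-TZVP; 7.0 kcal/mol at ωB97M-V/def2-TZVP; the move, -1.2 kcal/mol. Eight of ten of the 173 steps of its class computed alike show a move between -1.7 kcal/mol and -0.7 kcal/mol, with a median of -1.2 kcal/mol: this step lies inside that span. What to allow for on a next step of this class computed alike: 0.5 kcal/mol around the barrier at M06-2X/def2-TZVP with the class's median added, as in eight of ten or more of these steps. On this step itself 8.2 kcal/mol with the median added gives 7.0 kcal/mol, 0.0 kcal/mol from the 7.0 kcal/mol at ωB97M-V/def2-TZVP: within that allowance; without the median added the miss is 1.2 kcal/mol; this step is itself among the 173 steps counted.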